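In the step `c1coc([C:5]2=[CH:12][CH2:9][CH2:1][CH:8]=[CH:13]2)c1.N#C/[CH:4]=[CH:3]/C#N>>c1coc(-[c:5]2[cH:13][cH:8][cH:1][cH:9][cH:12]2)c1.N#C[CH2:4][CH2:3]C#N`, which bonds change, what does the saddle point look like, and what does the step cost in energy?

H9-C4 and H1-C3 have to form, and H9-C9 and C1-H1 have to break. The step drawn here, read from left to right, is a transfer of two hydrogens from a dihydroarene to an alkene, drawn as one step. Partner A is `[CH:8]1=[CH:13][C:5](c2ccco2)=[CH:12][CH2:9][CH2:1]1`, which bears C1, C9, C5, C8, H9, H1, C12 and C13, and partner B is `N#C/[CH:4]=[CH:3]/C#N`, which bears C3 and C4.

The two hydrogens leave neighbouring ring carbons, C9 and C1, and they arrive on the two carbons of one double bond, C4 and C3. Each of those two alkene carbons carries a cyano group. In the ring of partner A, C9 is joined to C12 of the double bond C5-C12, and C1 is joined to C8 of the double bond C8-C13. The furan ring sits on C5. The six-membered ring of partner A ends as a benzene ring that still bears the furan ring, and C4-C3 drops to a single bond.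

How long are the four bonds at the saddle point? The calculation starts the two breaking bonds at H9-C9 measuring 1.11 Å at the reactant end of the path and C1-H1 measuring 1.10 Å. The optimised saddle point has lengths of 1.37 Å for H9-C4 and 1.68 Å for H1-C3 and 1.37 Å for H9-C9 and 1.20 Å for C1-H1 at the transition state.

The charges are IAO charges and the bond orders are of Wiberg's kind, in the IAO basis, at B3LYP-D3(BJ)/def2-SVP. Does one hydrogen travel ahead of the other? H9-C4 is further along than H1-C3 at the transition state, and at the transition state, H9-C9 is further along than C1-H1. How far has each bond come on that scale? For hydrogen H9, H9-C9 has covered 51% of the way to its product bond order at the transition state, and H9-C4 has covered 49% of the way to its product bond order. For hydrogen H1, C1-H1 has covered 27% of the way to its product bond order, and H1-C3 has covered 24% of the way to its product bond order. Where does this place the saddle point between the two ends? On average the four forming and breaking bonds stand at 38% of their change in bond order, and the saddle point is early. The path runs in one stage.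

Which atoms carry the motion across the saddle point? The optimised structure has a single imaginary frequency of 1382i cm-1. For hydrogen H9, H9-C4 makes up 46% of the stretching of the four forming and breaking bonds in the imaginary mode, and H9-C9 makes up 45% of the stretching of the four forming and breaking bonds in the imaginary mode. For hydrogen H1, H1-C3 makes up 5% of the stretching of the four forming and breaking bonds in the imaginary mode, and C1-H1 makes up 3% of the stretching of the four forming and breaking bonds in the imaginary mode.

Which partner gives electrons? The frontier orbitals come in here: the gap from the HOMO of partner A to the LUMO of partner B at B3LYP-D3(BJ)/def2-SVP, 2.2 eV, is smaller than the gap from the HOMO of partner B to the LUMO of partner A at B3LYP-D3(BJ)/def2-SVP, 7.4 eV. In the calculation, partner A has given up 0.32 e of charge at the transition state, and partner B has taken up 0.32 e of charge at the transition state.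

How high is the climb? Unless something else is named, an energy here is an electronic energy at ωB97M-V/def2-TZVP on geometries from B3LYP-D3(BJ)/def2-SVP in the gas phase, and a barrier is counted from the separated molecules. In the calculation, on the geometries optimised at B3LYP-D3(BJ)/def2-SVP, the saddle point's and those of the minima on both sides, the barrier in electronic energy above the separated molecules in the gas phase comes to 18.1 kcal/mol at B3LYP-D3(BJ)/def2-SVP, 15.2 kcal/mol at PBE0-D3(BJ)/def2-SVP, 17.7 kcal/mol at PBE0-D3(BJ)/def2-TZVP, 26.8 kcal/mol at ωB97X-D/def2-TZVP and 29.7 kcal/mol at ωB97M-V/def2-TZVP.

Where does the step end? The calculation places it at a reaction energy of -38.6 kcal/mol in electronic energy between the separate, relaxed molecules of the two sides at ωB97M-V/def2-TZVP//B3LYP-D3(BJ)/def2-SVP in the gas phase.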